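In `COC[S-:7].CC(C)(C)[S:9][S:6]C>>COC[S:7][S:6]C.CC(C)(C)[S-:9]`, how far along the path from one disulfide to the other does the transition state lie? As drawn, from left to right, this step is a thiol-disulfide exchange, in which a thiolate attacks one sulfur of a disulfide and the other sulfur leaves as a thiolate. This calculation treats one thiolate anion and one disulfide in a continuum model of the solvent, with no explicit solvent molecule and with no thiol or added base. Partner A is `COC[S-:7]`, which bears S7, and partner B is `C[S:6][S:9]C(C)(C)C`, which bears S6 and S9. In partner A, S7 carries the formal negative charge and is bonded to a methylene carbon, which in turn bears a methoxy group. In partner B, S6 carries a methyl group and S9 carries a tert-butyl group, and these two sulfurs share the single bond that is to go. S7-S6 forms and S6-S9 breaks. S6 is bonded to S9 on the left side of the reaction and to S7 on the right. The methyl group stays on S6 in the product `COC[S:7][S:6]C`, and S9 emerges with its tert-butyl group as `CC(C)(C)[S-:9]`. Several matters stay open from the drawing alone. How long are the two sulfur-sulfur contacts at the saddle point? How much of its change in bond order has each bond made? Which partner has parted with charge by then, and which sulfur has received it? As a yardstick, the calculation has S6-S9 at 2.09 Å at the reactant end of the path and S7-S6 at 2.09 Å at the product end of the path. The saddle point has 2.32 Å for S7-S6 and 2.76 Å for S6-S9 at the transition state. What motion carries the structure across it? The optimised structure has a single imaginary frequency of 105i cm-1. Of the stretching of the two forming and breaking bonds in the imaginary mode, S6-S9 makes up 71%. The bond orders are of Wiberg's kind, in the IAO basis and the charges are IAO charges, at B3LYP-D3(BJ)/ma-def2-SVP (with p functions on hydrogen). The two bonds stand at S7-S6 with a bond order of 0.68 at the transition state and S6-S9 with a bond order of 0.31. S7-S6 has made 67% of its change in bond order, and S6-S9 has made 69% of its change in bond order. Where, then, does this structure lie between the two ends of the path? On average the two forming and breaking bonds stand at 68% of their change in bond order, with a synchronicity of 0.98 at the transition state. The transition state is late. Which partner has parted with electrons by this point? The attacking sulfur shows a charge of -0.88 e on S7 at the reactant end of the path beside a charge of -0.27 e on S7 at the transition state. The departing sulfur shows a charge of -0.07 e on S9 at the reactant end of the path beside a charge of -0.64 e on S9 at the transition state. The sulfur under attack shows a charge of 0.01 e on S6 at the reactant end of the path beside a charge of 0.00 e on S6 at the transition state. Over the whole of each partner, partner A has given up 0.70 e of charge at the transition state, and partner B has taken up 0.70 e of charge at the transition state. What does it cost to reach this structure? Unless the sentence names something else, read every energy as free energy (low modes after Grimme, 1 atm) at ωB97M-V/def2-TZVP on geometries from B3LYP-D3(BJ)/ma-def2-SVP (with p functions on hydrogen) in a conductor-like polarizable continuum model of water and every barrier as measured from the complex of the two partners; the geometries were optimised in that medium too. The calculation gives a barrier that comes to 14.6 kcal/mol in free energy (low modes after Grimme, 1 atm) above the complex of the two partners at ωB97M-V/def2-TZVP//B3LYP-D3(BJ)/ma-def2-SVP (with p functions on hydrogen) in a conductor-like polarizable continuum model of water. Where does the step end once S9 has departed as the thiolate? For the full step, the computed profile has a reaction energy that comes to 5.2 kcal/mol in free energy (low modes after Grimme, 1 atm) between the minima at the two ends of the path at ωB97M-V/def2-TZVP//B3LYP-D3(BJ)/ma-def2-SVP (with p functions on hydrogen) in a conductor-like polarizable continuum model of water.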